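At the saddle point of this step, which of the two new bonds to oxygen is the shorter, and which of the two bonds to nitrogen?

We put the reaction on the board, with the substrate and the pyridone on the left: `C(Nc1cc2cc([nH]c2cc1)C[NH2+:10][C@:3](OC(C)(C)C)([O-:8])Oc1ccccc1)c1c(OCc2ccccc2)cccc1.c1cc[nH:11][c:1](=[O:6])c1>>[OH:8][C@:3](Oc1ccccc1)([NH:10]Cc1[nH]c2ccc(cc2c1)NCc1ccccc1OCc1ccccc1)OC(C)(C)C.[OH:6][c:1]1[n:11]cccc1`. What happens here is a proton relay via 2-pyridone that turns a zwitterionic tetrahedral adduct into the neutral form.

Let us read the left side atom by atom. In the substrate, C3 carries four groups: a tert-butoxy oxygen, a phenoxy oxygen, O8 with a formal negative charge, and N10 with a formal positive charge. N10 holds two hydrogens, H10 among them, and a methylene group that joins it to an indole ring. The rest of that arm carries no labels, and we leave it aside. In the pyridone, N11 carries H11, and its ring neighbour C1 carries O6 as a carbonyl oxygen.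

Now the right side. The former H11 sits on O8, the former H10 sits on O6, and the formal charges on O8 and N10 are gone. C3 keeps its four groups. Bonds O8-H11 and H10-O6 form; bonds N10-H10 and N11-H11 break. Each hydrogen has a new partner: O8 takes H11 from N11, and N10 gives H10 to O6.

We need the two outer pictures for comparison. The reactant shows N10-H10 at 1.05 Å in the path's first minimum and an N11-H11 distance of 1.05 Å in the path's first minimum. The product shows O8-H11 at 1.00 Å at the path's end and an H10-O6 distance of 1.01 Å at the end of the path.

Now we set the saddle point between those two pictures and return to our question. Of the two bonds to oxygen, O8-H11 in the transition structure, 1.16 Å, is shorter than H10-O6, 1.46 Å. Of the two bonds to nitrogen, N10-H10 in the transition structure, 1.11 Å, is shorter than N11-H11, 1.34 Å.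

How much bonding does each hydrogen share with its two partners there? The bond orders are Wiberg's, from GFN2-xTB. For H11 we read an O8-H11 bond order of 0.50 in the transition state and an N11-H11 bond order of 0.37. For H10 we read an H10-O6 bond order of 0.21 and an N10-H10 bond order of 0.68.

Two neighbouring bonds, C3-O8 and O6-C1, also belong on the board: what are their orders in this picture? Here we find a C3-O8 bond order of 1.13 and an O6-C1 bond order of 1.36.

That leaves the energy: how high does the barrier lie, and where does the step come out? The measure is gas-phase electronic energy, from the minimum at the start of the path, unless noted; at the reactant end the molecules lie together as a single complex. Behind both geometries and energies stands OrbMol v2 (a neural network potential). The computation shows a barrier that comes to 5.5 kcal/mol. For the step as a whole we have a -0.7 kcal/mol reaction energy from one end of the path to the other, the products staying together as one complex. The path started from one initial conformer. The potential mimics ωB97M-V in def2-TZVPD. The energy of the saddle point was lowered by three tenths of a kcal/mol, a correction fitted to DFT on like steps.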